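Which bonds have to be made and broken in `N#Cc1ccc([C@@H:1]2[CH:2]=[CH:7][CH2:6][S@:4](=O)[O:8]2)cc1>>N#Cc1ccc(/[CH:1]=[CH:2]\[CH:7]=[CH2:6])cc1.O=[S:4]=[O:8]`? Two bonds break, C6-S4 and C1-O8, and the drawing joins no two atoms that were apart.

As drawn, from left to right, this step is a retro-hetero-Diels-Alder loss of sulfur dioxide from a sultine to a diene.

What does the reactant hold at these atoms? It is a ring of six atoms as drawn, running C1, C2, C7, C6, S4, O8 and back to C1. C1 is a ring carbon with one hydrogen and a phenyl ring, and that phenyl ring carries the cyano group at the position opposite C1. O8 joins C1 to S4. S4 is a sulfur atom with three neighbours: C6, O8 and a second oxygen, doubly bonded and outside the ring. C6 is a methylene group between S4 and C7. C2 and C7 each bear one hydrogen and share the ring's carbon-carbon double bond. The drawing fixes the configuration at C1 and at S4.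

What becomes of the carbon chain between the two cuts? C7-C2 drops to a single bond. C2-C1 rises to a double bond, and C6-C7 rises to a double bond.

What is new in the products? Two molecules stand where one stood: an open-chain diene and sulfur dioxide. In the diene, C6 is a methylene end, and the double bond C2-C1 has the phenyl ring and C7 on the same side as drawn. In sulfur dioxide, O8-S4 rises to a double bond, and S4 bears two doubly bonded oxygens.

In this class one molecule passes through the saddle point; its barriers here are measured from the reactant at its lowest located minimum, at B3LYP-D3(BJ)/def2-SVP, gas phase, on that level's own geometries and harmonic frequencies. The transition state computed for this step is the exo one. Vibrations keep half a quantum each even at absolute zero: the zero-point energy; its change on the way to the saddle point goes into the barrier. This step's barrier goes from 21.3 kcal/mol in electronic energy to 19.6 kcal/mol with zero-point energy: by -1.7 kcal/mol. Over 324 counted steps of the class: a median correction of -1.7 kcal/mol, -1.9 kcal/mol to -1.5 kcal/mol for four in five; this step's correction lies inside that range. An estimate for a further step of the class: its electronic barrier with 1.7 kcal/mol taken off, give or take 0.2 kcal/mol; at least four counted steps in five bear that out. For this step the median correction gives 19.6 kcal/mol, the computed barrier 19.6 kcal/mol: a gap of 0.0 kcal/mol, inside the margin.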